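A: Start with what the forecaster could see. It had the drawn reactant `C=COC/C=C\C(F)(F)F`, the drawn product `C=C[C@@H](CC=O)C(F)(F)F`, the list of bonds that change, and the word that the six reacting atoms sit in a boat. It had no energy, no distance and no bond order from any calculation.

B: Then read the structures for me, with the labels.

A: In labelled form the step is `FC(F)(F)/[CH:1]=[CH:2]\[CH2:4][O:8][CH:5]=[CH2:6]>>FC(F)(F)[C@H:1]([CH2:6][CH:5]=[O:8])[CH:2]=[CH2:4]`. O8 links the methylene carbon C4 to the vinyl carbon C5. C6 is the free end of the vinyl group, and C1 is the alkene carbon that bears the trifluoromethyl group. C6-C1 forms and O8-C4 breaks. C5-O8 rises to a double bond, and so does C4-C2. C6-C5 drops to a single bond, as does C2-C1. The ring of reacting atoms runs C1, C2, C4, O8, C5, C6.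

B: How did the forecaster get from that to lengths?

A: The forecaster reasoned that the trifluoromethyl group on C1 would resist the approach of C6. It expected the forming bond to be comparatively long for that reason. The breaking carbon-oxygen bond should be moderately advanced, it thought, helped by an oxygen that could carry some negative charge on the way to the aldehyde. The forecaster concluded that those two lengths would describe a central transition state.

B: And the height?

A: The forecaster argued that a boat would cost more than a chair. It also thought that the cis arrangement on the allyl part should soften that penalty. The barrier was expected to land above an ordinary chair value, but by less than the usual gap between the two shapes.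

B: Fine. Geometry before energy, then. What separates C6 from C1 at the saddle point?

A: The optimised structure has a C6-C1 distance of 2.41 Å at the transition state, on its way to a C6-C1 distance of 1.53 Å at the product end of the path. On this distance, the blind forecast of 2.35 Å for C6-C1 at the transition state was 0.06 Å too short, which counts as a hit.

B: Now the ether bond.

A: It begins with an O8-C4 distance of 1.42 Å at the reactant end of the path, and the saddle point shows an O8-C4 distance of 1.92 Å at the transition state. The forecast of 1.95 Å for O8-C4 was 0.03 Å too long, which counts as a hit.

B: Lengths of two different kinds of bond are awkward to set side by side. Are there bond orders?

A: There are, with one convention to state: charges are IAO charges and bond orders are Wiberg bond orders in the IAO basis, at B3LYP-D3(BJ)/def2-SVP. The calculation finds a bond order of 0.29 for C6-C1 at the transition state and a bond order of 0.42 for O8-C4. Counted as progress, C6-C1 has covered 29% of the way to its product bond order, while O8-C4 has covered 55% of the way to its product bond order.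

B: What about the four bonds that only change their order?

A: The oxygen side carries a bond order of 1.41 for C5-O8 and a bond order of 1.51 for C6-C5. The allyl side carries a bond order of 1.38 for C4-C2 and a bond order of 1.51 for C2-C1.

B: Where on the path does that place the saddle point?

A: For the pair that forms and breaks, on average the two forming and breaking bonds stand at 42% of their change in bond order. Concerning the position, the blind forecast that the transition state would be central holds: this is a central transition state.

B: Does the path pause anywhere between the two ends?

A: In the calculation the path has a single stage.

B: Then the energies. State the convention before any value.

A: Here it is: energies are given in electronic energy at ωB97M-V/def2-TZVP//B3LYP-D3(BJ)/def2-SVP in the gas phase, unless something else is named, and a barrier is counted from the reactant at its lowest located minimum. The product side comes out with a -19.4 kcal/mol reaction energy in electronic energy between the separate, relaxed molecules of the two sides at ωB97M-V/def2-TZVP//B3LYP-D3(BJ)/def2-SVP in the gas phase.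

B: Does a surrounding medium touch the barrier?

A: For the polar case, going from the gas phase to the SMD (solvation model based on density) continuum model of acetonitrile at B3LYP-D3(BJ)/def2-SVP, in electronic energy, moves the barrier, counted from the reactant at its lowest located minimum, by 0.3 kcal/mol, which counts as about the same.

B: How high is the climb itself, and does the method matter?

A: One of the other methods returns a 33.6 kcal/mol barrier in electronic energy above the reactant at its lowest located minimum at B3LYP-D3(BJ)/def2-SVP in the gas phase. Another returns a 39.4 kcal/mol barrier in electronic energy above the reactant at its lowest located minimum at ωB97X-D/6-311+G(d,p)//B3LYP-D3(BJ)/def2-SVP in the gas phase. The reference treatment yields a 39.9 kcal/mol barrier in electronic energy above the reactant at its lowest located minimum at ωB97M-V/def2-TZVP//B3LYP-D3(BJ)/def2-SVP in the gas phase.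

B: And the verdict on the height?

A: For the barrier, the blind forecast of 34.5 kcal/mol for the barrier in electronic energy above the reactant at its lowest located minimum at ωB97M-V/def2-TZVP//B3LYP-D3(BJ)/def2-SVP in the gas phase was 5.4 kcal/mol too low.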